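In `COC(=O)C[C:9](=[O:5])[SiH3:3]>>COC(=O)C[C:9][O:5][SiH3:3]`, the bond to be made is Si3-O5 and the bond to be broken is Si3-C9: the silicon atom passes from a carbon to the oxygen attached to that same carbon. The reactant holds two carbonyl groups, separated by one methylene group. One of them belongs to a methyl ester. The other is the reacting one: its carbon, C9, is doubly bonded to O5 and carries no hydrogen, its other two neighbours being the methylene carbon and Si3. Silicon bears three hydrogens in the reactant and has no carbon substituent besides C9. The ester carbonyl carbon stands two bonds away from C9, on the other side of the methylene group. In the product, C9-O5 drops to a single bond, O5 carries the silyl group as its second substituent, and C9 is left with two bonds, to O5 and to the methylene carbon, a divalent carbon with no hydrogen on it.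

A card (the numbers of one class's reactions, counted together) of this reaction's class rests on 48 reactions that we have computed ourselves; each is, as drawn, a 1,2-shift of silicon from carbon to oxygen in an acylsilane; without exception they start from an acylsilane with three hydrogens or three methyl groups on silicon, or an acetylsilane with two hydrogens and a carbon group on silicon. At ωB97M-V/def2-TZVP//B3LYP-D3(BJ)/def2-SVP in the gas phase, all energies are electronic; a barrier counts from the minimum at the reactant end of the path. Eight of ten barriers of the card lie between 27.7 kcal/mol and 30.5 kcal/mol; the median is 29.3 kcal/mol. How far the median of the others carries as an estimate, the members show: left out in turn and given it, they are missed by 0.9 kcal/mol on the mean; for 85% of them it lies within two kcal/mol. Without this reaction in the count the card's median, its estimate, is 29.3 kcal/mol. Computed, this reaction's barrier comes to 30.0 kcal/mol. Among the card's barriers this one lies inside the span that holds eight of ten. At 0.7 kcal/mol too low, the estimate's miss is smaller than the card's mean error of 0.9 kcal/mol. At the saddle point, eight of ten of the card's reactions show Si3-O5 at 1.81 Å to 1.89 Å; estimate 1.84 Å, calculation 1.84 Å; eight of ten of the card's reactions show Si3-C9 at 2.04 Å to 2.09 Å; estimate 2.06 Å, calculation 2.06 Å.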